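The reactant `C[CH:1]1N[CH2:4][CH2:5][NH:9][CH:6]1N` is a saturated six-membered ring with two ring nitrogens. C1 bears a methyl group and is bonded to C6 on one side and to the unlabelled ring nitrogen on the other. That same nitrogen is bonded to C4, a methylene carbon, whose other ring neighbour is the methylene carbon C5. C5 is bonded to N9, and N9 to C6, which carries an exocyclic amino group. The products are `C[C@@H:1]1N[CH2:4]1`, a three-membered ring made of C1, C4 and the nitrogen between them, and `N[CH-:6][NH+:9]=[CH2:5]`, a three-atom chain of C5, N9 and C6 drawn with a positive formal charge on N9 and a negative one on C6.

Setting the two drawings side by side gives the bookkeeping. C6-C1 breaks and C5-C4 breaks, which divides the six-membered ring into two fragments, and C1-C4 forms, which gives the three-membered ring. The reacting atoms C1, C4, C5, N9 and C6 make up a ring of five atoms at the transition state.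

From the structures alone, the forecaster reasoned that two ordinary carbon-carbon bonds are traded for one such bond in a three-membered ring and a charge-separated fragment. Both products were expected to lie high above the reactant, so the barrier should be very high as well. The forecaster argued that the two cleavages are not equivalent. Breaking C6-C1 was thought to leave C6 as a carbanion-like centre supported by the neighbouring nitrogen, and the forecaster judged that C1 would tolerate partial radical or cationic character better than C4. Breaking C5-C4 was expected to cost more until negative charge had begun to develop on C6. The forecaster concluded that C6-C1 should be the more stretched and the further along of the two breaking bonds.

The geometry of the saddle point comes next: the calculation gives 2.00 Å for C1-C4 and 2.57 Å for C6-C1 and 2.48 Å for C5-C4 at the transition state. On the first breaking bond: the forecast of 2.25 Å for C6-C1 is 0.32 Å shorter than the calculated value. On the second: the forecast of 2.05 Å for C5-C4 is 0.43 Å shorter than the calculated value.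

Distances say how far apart the atoms are; how much bonding remains between them needs another quantity. In what comes next, by bond order is meant the Wiberg bond order in the IAO basis, by charge the IAO charge, at B3LYP-D3(BJ)/def2-SVP on the data set's geometries. For the two breaking bonds the calculation finds that the bond order of C5-C4 at the transition state, 0.32, is larger than that of C6-C1, 0.24. The new bond shows a bond order of 0.52 for C1-C4 at the transition state. Expressed as shares of the change between reactant and product, C6-C1 has made 74% of its change in bond order, and C5-C4 has made 67% of its change in bond order. For the bond of the three-membered ring, C1-C4 has made 53% of its change in bond order. Between the cleavage at C1 and the closure at the same atom, at the transition state, C6-C1 is further along than C1-C4. On the two breaking bonds against each other: the blind forecast that C6-C1 would be further along than C5-C4 at the transition state has the numbers leaning in its favour: they put C6-C1 ahead, though not by enough on every measure for a firm call. The remaining link of the three-atom fragment has a bond order of 1.29 for C6-N9 at the transition state. As to which side the saddle point looks like, this is a late transition state.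

Only now do the energies come in, and for these the level is B3LYP-D3/TZVP in the gas phase and the energies are given in electronic energy, unless something else is named; a barrier is counted from the reactant as the data set optimised it on its own. The energies are the RGD1 data set's own, at B3LYP-D3/TZVP; the set assigned the saddle point to this reaction with a trained classifier and reports no path followed from it at a DFT level; bond orders and charges are ours, at B3LYP-D3(BJ)/def2-SVP on the data set's geometries. The calculation gives a 119.2 kcal/mol barrier in electronic energy at B3LYP-D3/TZVP in the gas phase (above the reactant as the data set optimised it on its own). On that height: the blind forecast of 62.0 kcal/mol for the barrier in electronic energy at B3LYP-D3/TZVP in the gas phase (above the reactant as the data set optimised it on its own) lies 57.2 kcal/mol under the calculated value. For the two sides, the calculation gives a reaction energy in electronic energy at B3LYP-D3/TZVP in the gas phase (between the molecules of the two sides, each as the data set optimised it on its own) that comes to 73.4 kcal/mol. For the back reaction, in which the two products recombine to the six-membered ring, it gives a reverse barrier of 45.8 kcal/mol in electronic energy at B3LYP-D3/TZVP in the gas phase (above the separate products, each as the data set optimised it on its own).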